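`COc1cccc([C:3](=[CH2:2])[CH2:9][O:7][C:8](OC)=[S:5])c1`

S5-C2 has to form and O7-C9 has to break in `COc1cccc([C:3](=[CH2:2])[CH2:9][O:7][C:8](OC)=[S:5])c1>>COc1cccc([C:3]([CH2:2][S:5][C:8](OC)=[O:7])=[CH2:9])c1`. The step drawn here, read from left to right, is a [3,3] rearrangement of an O-allylic thiono compound to the S-allylic thiolo compound, drawn as one step. In the reactant, C8 is a thiocarbonyl carbon, double-bonded to S5 and single-bonded to O7 and to the oxygen of a methoxy group. S5 has C8 as its one partner. O7 links C8 to C9, a methylene carbon. C9 is bonded to C3, an alkene carbon that is double-bonded to C2, and C2 is a methylene end carrying two hydrogens. The third substituent on C3 is a benzene ring, and that ring bears a methoxy group meta to C3. In the product, S5-C2 is the new bond: S5 links C8 to C2, and C2 is a methylene carbon between S5 and C3. O7-C9 is lost, and C9 is now the methylene end, with its two hydrogens. C8-O7 rises to a double bond, which makes C8 a carbonyl carbon, and S5-C8 drops to a single bond. On the other side, C9-C3 rises to a double bond and C3-C2 drops to a single bond. At the saddle point, the reacting atoms form a ring of six atoms, in a chair. Each barrier stands above the reactant at its lowest located minimum; the level is B3LYP-D3(BJ)/def2-SVP throughout, and the kind of energy is electronic; a solvent model enters by single points alone, on the geometries optimised in the gas phase. The barrier of this step is 26.2 kcal/mol in the gas phase, 23.8 kcal/mol in a conductor-like polarizable continuum model of acetonitrile: a change of -2.4 kcal/mol. With 367 steps of this class counted, eight of ten shifts lie from -2.5 kcal/mol to -0.5 kcal/mol, around a median of -1.6 kcal/mol; this step is one of the counted; it lies within that span. If a further step of this class is in question, the class's rule gives that step's barrier in the conductor-like model of acetonitrile as the one in the gas phase less 1.6 kcal/mol; the margin that goes with the estimate is 1.1 kcal/mol, the farthest that the span runs from its median; such a margin leaves the continuum model's own error aside; more than half of the median shift is margin here (1.1 kcal/mol of 1.6 kcal/mol): the direction carries to a further step, the size much less so. Carried out on this step, the rule gives 26.2 kcal/mol less 1.6 kcal/mol, that is 24.6 kcal/mol; the barrier computed in the conductor-like model of acetonitrile is 23.8 kcal/mol, so that 0.8 kcal/mol lies between the two, inside the margin; had nothing been taken off, 2.4 kcal/mol would lie between the two.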